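In `O=[N+]([O-])c1cccc([C:3](=[S:8])[O:2][c:7]2ccccc2)c1>>O=[N+]([O-])c1cccc([C:3]([S:8][c:7]2ccccc2)=[O:2])c1`, where does C7 stand between O2 and S8 at the top of the path? The step drawn here, read from left to right, is a 1,3 shift of an aryl group from oxygen to sulfur in O-aryl thiono compounds. On the left, C3 carries a double bond to S8, a single bond to O2 and a benzene ring with a nitro group in the meta position; O2 links C3 to an unsubstituted phenyl ring through its carbon C7. On the right, S8 holds that phenyl ring and O2 is the terminal atom on C3. Two bonds at C7 therefore have to change: C7-S8 forms and C7-O2 breaks. In the same step, O2-C3 rises to a double bond and C3-S8 drops to a single bond. Is C7 still bonded to O2 when it reaches S8, or does one of these two bonds run ahead of the other?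

Charges are IAO charges and bond orders are Wiberg bond orders in the IAO basis, at B3LYP-D3(BJ)/def2-SVP. The optimised transition state has C7-S8 at 2.30 Å and C7-O2 at 1.89 Å at the transition state. The two ends of the path supply the reference values, with C7-O2 at 1.39 Å at the reactant end of the path and C7-S8 at 1.78 Å at the product end of the path. The transition state also carries a bond order of 0.52 for C7-S8 at the transition state and a bond order of 0.42 for C7-O2. How far has each of the two bonds come? C7-S8 has covered 51% of the way to its product bond order, and C7-O2 has covered 56% of the way to its product bond order. C7-O2 and C7-S8 are about equally far along at the transition state. Around C3, the calculation finds a bond order of 1.45 for O2-C3 at the transition state and a bond order of 1.36 for C3-S8. Where does this place the transition state between reactant and product? On average the two forming and breaking bonds stand at 54% of their change in bond order, and the saddle point is central. Along the path the bonds change in one stage.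

How is charge distributed over the two heteroatoms that exchange C7? O2 carries a charge of -0.28 e on O2 at the reactant end of the path, beside a charge of -0.37 e on O2 at the transition state. S8 carries a charge of -0.12 e on S8 at the reactant end of the path, beside a charge of -0.03 e on S8 at the transition state.

How high is this transition state, and where does the step end? The level is PBE0-D3(BJ)/def2-TZVP//B3LYP-D3(BJ)/def2-SVP in the gas phase, the energies are given in enthalpy and a barrier is counted from the reactant at its lowest located minimum, unless something else is named. The calculation gives a barrier that comes to 39.7 kcal/mol in enthalpy above the reactant at its lowest located minimum at PBE0-D3(BJ)/def2-TZVP//B3LYP-D3(BJ)/def2-SVP in the gas phase. The end of the step is computed as a reaction energy that comes to -11.9 kcal/mol in enthalpy between the reactant and the product, each at its lowest located minimum at PBE0-D3(BJ)/def2-TZVP//B3LYP-D3(BJ)/def2-SVP in the gas phase.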